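`C1CCC([C@@H:1]([CH:5]=[CH2:6])[S:4][C:7]#[N:2])C1>>C1CCC(/[CH:1]=[CH:5]/[CH2:6][N:2]=[C:7]=[S:4])C1`

`Clc1ccccc1[C@H:1]([CH:5]=[CH2:6])[S:4][C:7]#[N:2]>>Clc1ccccc1/[CH:1]=[CH:5]/[CH2:6][N:2]=[C:7]=[S:4]`

The two reactions drawn here belong to one class: read from left to right, each is a [3,3]-sigmatropic rearrangement of an allylic cyanate or thiocyanate to an isocyanate or isothiocyanate.

In the cyclopentyl member and in the 2-chlorophenyl member alike, the same six atoms react: C1, C5, C6, S4, C7 and N2. Each reactant is a thiocyanate whose sulfur S4 is bonded to C1, and C1 also carries the vinyl unit, with C5 doubly bonded to the terminal methylene carbon C6. S4 is joined to C7, and C7 is triply bonded to N2. In both reactions the N2-C6 bond forms and the S4-C1 bond breaks, and at the transition state the reacting atoms form a ring of six atoms. In the same step, C1-C5 rises to a double bond, C5-C6 drops to a single bond, C7-S4 rises to a double bond, and the triple bond N2-C7 becomes a double bond. The one group that is changed stands directly on C1, the carbon whose bond to S4 breaks: a saturated ring of five carbons in the cyclopentyl member, a benzene ring in the 2-chlorophenyl member, with chlorine on the ring carbon next to the one attached to C1. Each product is an allylic isothiocyanate with its alkene drawn trans.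

The zero of both barriers is the reactant at its lowest located minimum; no structure is optimised anew in the solvent model: the geometries are the gas-phase ones; a gap is called only where it is larger than 1.0 kcal/mol; the kind of energy and the level stay the same throughout: electronic energy, at B3LYP-D3(BJ)/def2-SVP.

In the gas phase one finds a barrier of 16.3 kcal/mol for the cyclopentyl member and of 12.8 kcal/mol for the 2-chlorophenyl member, a gap of 3.5 kcal/mol with the 2-chlorophenyl member as the lower.

For the cyclopentyl member the barrier in a conductor-like polarizable continuum model of toluene is 15.8 kcal/mol, for the 2-chlorophenyl member it is 12.1 kcal/mol: the 2-chlorophenyl member has the lower barrier, by 3.7 kcal/mol.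

From the gas phase to the conductor-like model of toluene the cyclopentyl member's barrier moves by -0.5 kcal/mol and the 2-chlorophenyl member's by -0.7 kcal/mol; taken as the 2-chlorophenyl member's barrier less the cyclopentyl member's, the gap is -3.5 kcal/mol in the gas phase and -3.7 kcal/mol in the conductor-like model of toluene, a move of 0.2 kcal/mol.

Taking the counted pairs of the class together, 212 pairs of 155 reactions, the median size of a barrier's move is 0.6 kcal/mol, that of a gap's move 0.4 kcal/mol; 1.0 kcal/mol or less is the move of eight gaps in ten; the order that is called in the gas phase, in 144 pairs, stands in the conductor-like model of toluene in 140, is turned round in none and is too close to call in 4; the class's count takes in this pair too.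

Where a further pair of the class comes in, the gap in the gas phase stands for the gap in the conductor-like model of toluene, give or take 1.0 kcal/mol in eight cases of ten; a barrier by itself moves by 0.6 kcal/mol in the median, more than a gap (0.4 kcal/mol) but less than twice as far; how true the continuum model is lies outside these numbers.

This pair's gap moves by 0.2 kcal/mol, within the allowance of 1.0 kcal/mol; the pair's order holds: the 2-chlorophenyl member has the lower barrier in the gas phase and in the conductor-like model of toluene.

How often such an estimate holds was counted on some computed cases of the class; for further cases it may hold less often.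

Outside that comparison, on the same geometries, the more reliable ωB97M-V/def2-TZVP gives gas-phase barriers of 24.8 kcal/mol for the cyclopentyl member and 23.2 kcal/mol for the 2-chlorophenyl member.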